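Take the step as drawn, `O=C1CC[N+:6](=[CH2:9])[N-:3]1.Fc1ccc(C[C:5]#[CH:1])cc1>>O=C1CC[N:6]2[CH2:9][C:5](Cc3ccc(F)cc3)=[CH:1][N:3]12`, and look at what sits on the reacting atoms. The first reactant is a five-membered ring of two nitrogens, two methylene carbons and a carbonyl carbon. N3 is one of those nitrogens: it carries the formal negative charge and has the carbonyl carbon as its neighbour. N6 is the other: it carries the formal positive charge, is bonded to N3 and to a ring methylene, and stands double-bonded to C9, an exocyclic methylene end with two hydrogens. The second reactant is a terminal alkyne. C1 is the end carbon and holds one hydrogen; C5 holds a methylene group that leads on to a para-fluorophenyl ring. As drawn, from left to right, this step is a 1,3-dipolar cycloaddition of an azomethine imine to an alkyne.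

The drawings say which bonds must change. Two bonds form, C9-C5 and N3-C1. C9-N6 drops to a single bond. C5-C1 goes from a triple bond to a double bond. C5 keeps its methylene group and C1 keeps its hydrogen, and the formal charges on N3 and N6 are gone on the product side. The product is drawn with two five-membered rings that share the nitrogen-nitrogen bond.

What I want from a calculation on this step is plain: how high the climb is, where on the way the top lies, and how far the new bonds have got there. Unless something else is named, an energy here is an electronic energy at B3LYP-D3(BJ)/def2-SVP in the gas phase and a barrier is counted from the complex of the two partners. By bond order is meant the Wiberg bond order in the IAO basis, by charge the IAO charge.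

The atoms to watch are C9 and C5, and N3 and C1. 25% into the stretch of the path in which the bonds change, the electronic energy at B3LYP-D3(BJ)/def2-SVP in the gas phase stands at 13.4 kcal/mol above the complex of the two partners; C9-C5 is 2.36 Å long (bond order 0.19), N3-C1 is 2.33 Å long (0.17). Where does the transition state lie? The transition state lies at 37% of the stretch of the path in which the bonds change. How high does it stand? The calculation finds a barrier of 15.1 kcal/mol at B3LYP-D3(BJ)/def2-SVP in the gas phase, in electronic energy, above the complex of the two partners. Beside it stands a barrier of 18.2 kcal/mol at ωB97M-V/def2-TZVP//B3LYP-D3(BJ)/def2-SVP in the gas phase, in electronic energy, above the complex of the two partners. How far have the two forming bonds got by the transition state? At the transition state the two forming bonds stand, on average, at 30% of their change in bond order; under 40% counts as early and over 60% as late, so it is early; the per cent of the stretch measures something else, the place on the way. The path runs in one stage.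

Now look again at C9-C5 and N3-C1. 96% into the stretch of the path in which the bonds change, the electronic energy at B3LYP-D3(BJ)/def2-SVP in the gas phase stands at 34.4 kcal/mol below the complex of the two partners; C9-C5 is 1.54 Å long (bond order 0.97), N3-C1 is 1.55 Å long (0.97). The path goes on beyond the point at 96% of that stretch: the energy there is still 17.3 kcal/mol above the minimum at the product end of the path. The step comes with a reaction energy of -51.7 kcal/mol at B3LYP-D3(BJ)/def2-SVP in the gas phase, in electronic energy, between the minima at the two ends of the path.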